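At the reactant end of the path, before any bond has started to change, all the atoms still belong to one molecule. The step as drawn is `CO[C:11]1=[C:1](C)[C@@H:3]2[CH:7]=[CH:2][C@@:8]1(C)[O:9][C:4]2=O>>CO[c:11]1[c:8](C)[cH:2][cH:7][cH:3][c:1]1C.O=[C:4]=[O:9]`. The step drawn here, read from left to right, is a retro-Diels-Alder loss of carbon dioxide from the bicyclic adduct of a 2-pyrone and an alkyne.

What is this molecule, atom by atom? Six carbons form a ring, in the order C3, C1, C11, C8, C2, C7 and back to C3. Two double bonds stand in it as drawn, C1-C11 and C7-C2. Along the ring, two atoms lie between C3 and C8 on either path. A further bridge of two atoms links C3 and C8: C4 sits on C3 and O9 sits on C8. C4 also carries a doubly bonded oxygen, so C4 and O9 form an ester link across the ring. The atoms O9, C4, C3, C7, C2 and C8 are the part that comes from the pyrone, and C1 and C11 are the pair from the alkyne.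

Which bonds break, and which form? Two bonds break: C3-C4 and C8-O9. These are the two links that tie the ester bridge to the ring, so C4, O9 and the doubly bonded oxygen leave as `O=[C:4]=[O:9]`. O9-C4 rises to a double bond. No new bond appears between atoms that were apart.

What becomes of the ring? Its six carbons stay joined in the same order and make up the benzene ring of `CO[c:11]1[c:8](C)[cH:2][cH:7][cH:3][c:1]1C`. Each of C3 and C8 has four single bonds in the reactant and is a ring carbon of the benzene in the product. C3-C7, C3-C1, C2-C8 and C8-C11, drawn single in the reactant, gain double-bond character. C7-C2 and C1-C11, drawn double in the reactant, become bonds of the benzene ring.

What sits on and beside the atoms of the two breaking bonds? C3 carries one hydrogen, and C8 carries a methyl group. Beside C3 stands C1, with a methyl group of its own, and C7, with one hydrogen. Beside C8 stands C11, with the methoxy group, and C2, with one hydrogen. C11 is also bonded to C1, so in the product the methoxy group has a methyl group on each neighbouring ring carbon.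

At B3LYP-D3(BJ)/def2-SVP in the gas phase: electronic energies, counted from the minimum at the reactant end of the path; a bond's progress is the share made of its change in Wiberg bond order between the path's two ends. The barrier comes to 11.9 kcal/mol, the reaction energy to -51.1 kcal/mol. At the saddle point C3-C4 measures 1.70 Å (bond order 0.71) and C8-O9 measures 1.95 Å (bond order 0.42). At the saddle point the two breaking bonds have come 37% of their way on the mean; its class, 372 steps computed alike, has a median of 39%, with eight of ten from 36% to 41%: this step lies at the lower edge of that span, within a point of its end. Of these steps the half with a reaction energy of -53.4 kcal/mol or under has its saddle points at a median of 39%, the other half at 39%: within a point of each other: in this class the two halves do not part; this step is of the less downhill half. Three classes, computed alike and ordered by their median reaction energies, each with that median and, behind it, the median of how far the bonds have come at its saddle points: this step's class, 372 steps: -53.4 kcal/mol, 39%; a retro-Diels-Alder loss of carbon dioxide from the bicyclic adduct of a 2-pyrone and an alkene, 246 steps: -9.5 kcal/mol, 54%; a ring opening of an aziridine to an azomethine ylide, 51 steps: -1.2 kcal/mol, 58%. Over the steps of this step's class the bond in C3-C4's place is the further along at the saddle point in 0 of every 100, the one in C8-O9's place in 83; in 17 the two are level or no call can be made; in this step C8-O9 is the further along. In this step's class the bonds have come within 3 points of the class's median in eight of ten or more of the steps: so much to allow for on a next step of the class. At the more reliable ωB97M-V/def2-TZVP the median reaction energy for the ring opening of an aziridine to an azomethine ylide would be about +7 kcal/mol in place of -1.2 kcal/mol, so over half of the steps counted for it are uphill, not downhill.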